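`CO[B:4](OC)[CH2:3][C:6]#[C:5]C1CC1.[CH2:2]=[O:8]`

Let us begin with what sits around the atoms that react. On B4 we see two methoxy groups and the methylene carbon C3. C3 is bonded to C6, and C6 is triple-bonded to C5, which bears a cyclopropyl group. In the partner, C2 carries two hydrogens and a double bond to O8. We write the whole step on the board: `CO[B:4](OC)[CH2:3][C:6]#[C:5]C1CC1.[CH2:2]=[O:8]>>CO[B:4](OC)[O:8][CH2:2][C:5](C1CC1)=[C:6]=[CH2:3]`. Reading across, we see C5-C2 form, B4-O8 form and C3-B4 break. O8-C2 drops to a single bond, C5-C6 drops to a double bond and C6-C3 rises to a double bond, so the chain of C5, C6 and C3 ends up as an allene. The reacting atoms C2, C5, C6, C3, B4 and O8 make a ring of six at the transition state.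

As drawn, from left to right, this step is a propargylboration of an aldehyde, in which the far end of the triple bond takes the carbonyl carbon over a ring of six.

When we speak of these bonds from here on, bond orders are Wiberg bond orders in the IAO basis.

From the structures one would expect O8 to reach for the empty orbital on B4. The forecaster reasoned that the two methoxy groups would weaken the Lewis acidity of B4 and raise the barrier. The forecaster expected the electrophilic carbonyl of the partner to lower it again. The forecaster argued that coordination of O8 to B4 would be the cheaper motion, so B4-O8 should change before C5-C2. The forecaster pictured the alkyne rearrangement as unfinished at the transition state, so that state should sit near the middle of the path. The forecaster inferred that the coupled electron flow would carry the path through one continuous stage.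

Now let us walk the path. Unless something else is named, an energy here is an electronic energy at B3LYP-D3(BJ)/def2-SVP in the gas phase, and a barrier is counted from the complex of the two partners. Three bonds carry our attention. Where do C5-C2, B4-O8 and C3-B4 stand on the climb? 25% into the stretch of the path in which the bonds change, the electronic energy at B3LYP-D3(BJ)/def2-SVP in the gas phase stands at 6.1 kcal/mol above the complex of the two partners; C5-C2 is 2.58 Å long (bond order 0.09), B4-O8 is 1.85 Å long (0.38), C3-B4 is 1.65 Å long (0.83).

Where does the saddle point lie? The transition state comes at 48% of the stretch of the path in which the bonds change. The blind forecast that the transition state would be central does not hold: the three forming and breaking bonds have made 36% of their change in bond order at the transition state, on average: by that measure (under 40% early, over 60% late) it is early; where it lies on the way, in per cent of the stretch, is another measure.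

How high is the climb to it? The calculation gives a barrier in electronic energy above the complex of the two partners at ωB97M-V/def2-TZVP//B3LYP-D3(BJ)/def2-SVP in the gas phase that comes to 10.0 kcal/mol. Beside it stands a barrier in electronic energy above the complex of the two partners at B3LYP-D3(BJ)/def2-SVP in the gas phase that comes to 7.5 kcal/mol. The blind forecast of 18.0 kcal/mol for the barrier in electronic energy above the complex of the two partners at B3LYP-D3(BJ)/def2-SVP in the gas phase was 10.5 kcal/mol too high.

Do the bonds change together or one after the other? The blind forecast that B4-O8 would change before C5-C2 along the path holds: along the path B4-O8 changes before C5-C2. Along the path C3-B4 lags behind B4-O8. For the two forming bonds, B4-O8 reaches half of its change at 40% of the stretch of the path in which the bonds change, and C5-C2 reaches half of its change at 62% of that stretch. As for the shape of the change, the blind forecast that the path would run in one stage holds: along the path the bonds change in one stage.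

On the other side of the saddle point we watch C3 and B4 once more. 97% into the stretch of the path in which the bonds change, the electronic energy at B3LYP-D3(BJ)/def2-SVP in the gas phase stands at 22.2 kcal/mol below the complex of the two partners; C5-C2 is 1.56 Å long (bond order 0.93), B4-O8 is 1.38 Å long (1.06), C3-B4 is 2.39 Å long (0.10).

At 97% of that stretch the path is not yet at its end: the energy there lies 20.3 kcal/mol above the minimum at the product end of the path. In the calculation we then find a reaction energy in electronic energy between the minima at the two ends of the path at B3LYP-D3(BJ)/def2-SVP in the gas phase that comes to -42.5 kcal/mol.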